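`[CH:6]#[N+:9][NH-:7].CC(=O)OC[C:3]1=[CH:2]CCC1>>CC(=O)OC[C@@:3]12CCC[C@@H:2]1[NH:7][N:9]=[CH:6]2`

`[CH:6]#[N+:9][NH-:7].CN(C)C(=O)[C:3]1=[CH:2]CCC1>>CN(C)C(=O)[C@:3]12CCC[C@H:2]1[NH:7][N:9]=[CH:6]2`

The two reactions drawn here belong to one class: read from left to right, each is a 1,3-dipolar cycloaddition of a nitrile imine to an alkene.

The acetoxymethyl member and the dimethylcarbamoyl member share the same nitrile imine, a chain of three atoms. In it C6 carries one hydrogen and is triply bonded to N9, which bears a formal positive charge, while N7 carries one hydrogen and a formal negative charge. Both members also share a cyclopentene ring, whose double bond C3-C2 joins C3, which has no hydrogen, to C2, which carries one. The three methylene groups of this ring take no part in any drawn bond change. In each reaction two bonds form, C6-C3 and N7-C2, and no bond is drawn as broken. C3-C2 drops to a single bond, and C6-N9 drops to a double bond. The one group that is changed stands directly on C3, an end of the new bond C6-C3. In the acetoxymethyl member it is a methylene joined through oxygen to an acetyl group; in the dimethylcarbamoyl member it is a carbonyl carbon joined to a nitrogen with two methyl groups. Each product is bicyclic: a new ring of five atoms, running C3, C6, N9, N7, C2, shares the C3-C2 bond with the carbocycle of five atoms. C3 ends as a ring-fusion carbon with four carbon neighbours, one of them in the changed group.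

The geometries come from B3LYP-D3(BJ)/def2-SVP for both levels; which barrier is the lower is said only for gaps over 1.0 kcal/mol; both members' barriers are counted from the separated molecules; electronic energy and the gas phase apply to every barrier here. At M06-2X/def2-TZVP one finds a barrier of 8.7 kcal/mol for the acetoxymethyl member and of 6.3 kcal/mol for the dimethylcarbamoyl member; the dimethylcarbamoyl member's is the lower by 2.4 kcal/mol. At ωB97M-V/def2-TZVP the calculation gives 6.9 kcal/mol for the acetoxymethyl member and 5.1 kcal/mol for the dimethylcarbamoyl member; between the two lies a gap of 1.8 kcal/mol, the dimethylcarbamoyl member being the lower. From M06-2X/def2-TZVP to ωB97M-V/def2-TZVP the acetoxymethyl member's barrier moves by -1.8 kcal/mol and the dimethylcarbamoyl member's by -1.2 kcal/mol: the gap (the dimethylcarbamoyl member's barrier less the acetoxymethyl member's) goes from -2.4 kcal/mol to -1.8 kcal/mol and so moves by 0.6 kcal/mol. For the 113 pairs counted in this class, which 141 reactions make up, a single barrier moves by a median of 1.5 kcal/mol, the gap of a pair by a median of 0.2 kcal/mol, signs left aside; eight of ten gaps stay within 0.3 kcal/mol; the order that is called at M06-2X/def2-TZVP, in 80 pairs, stands at ωB97M-V/def2-TZVP in 79, is turned round in none and is too close to call in 1; this pair is one of those counted. Where a further pair of the class comes in, the estimate of the gap at ωB97M-V/def2-TZVP is the gap at M06-2X/def2-TZVP, to within 0.3 kcal/mol in eight cases of ten; a single barrier is another matter: its median move, 1.5 kcal/mol, is at least twice the gap's, 0.2 kcal/mol; these numbers are on the change of level alone, not on how true either level is. With 0.6 kcal/mol, the move of this pair's gap lies beyond the allowance of 0.3 kcal/mol; the order of the two holds, with the dimethylcarbamoyl member the lower at M06-2X/def2-TZVP as at ωB97M-V/def2-TZVP.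

How often such an estimate holds was counted on some computed cases of the class; for further cases it may hold less often.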